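Let us start with what sits on the reacting atoms in `[CH:2]#[N+:7][NH-:6].CC(C)(C)[CH:8]=[C:5](C)C>>CC(C)(C)[C@H:8]1[NH:6][N:7]=[CH:2][C:5]1(C)C`. On the alkene `C[C:5](C)=[CH:8]C(C)(C)C`, C8 carries a tert-butyl group and one hydrogen, while C5 carries two methyl groups and no hydrogen. On the other partner, `[CH:2]#[N+:7][NH-:6]`, the end carbon C2 bears one hydrogen and a triple bond to the central nitrogen N7. The far end, N6, bears one hydrogen and the negative formal charge, and N7 bears the positive one. Nothing but hydrogen sits on either end of this partner, whereas each alkene carbon has its groups. We draw C2 over to C5 and N6 over to C8. C2-C5 forms, N6-C8 forms, C2-N7 drops to a double bond, and C5-C8 drops to a single bond. The product `CC(C)(C)[C@H]1NN=CC1(C)C` is a five-membered ring. The step drawn here, read from left to right, is a 1,3-dipolar cycloaddition of a nitrile imine to an alkene.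

What would we have said from the drawing alone? The forecaster reasoned that the dipole carried no stabilising substituents and should have a low intrinsic barrier. It reasoned that the groups on both alkene ends should raise that barrier moderately. The forecaster argued that the exchange of the pi bonds for two sigma bonds should be strongly exothermic. It expected the groups around the new ring to reduce that release slightly.

So how high is the climb? Before we write anything on the board, we fix the convention: here the level is ωB97M-V/def2-TZVP//B3LYP-D3(BJ)/def2-SVP in the gas phase, energies are told in electronic energy and a barrier is measured from the separated molecules, save where something else is named. The calculation gives a 10.7 kcal/mol barrier in electronic energy above the separated molecules at ωB97M-V/def2-TZVP//B3LYP-D3(BJ)/def2-SVP in the gas phase. The blind forecast of 14.0 kcal/mol for the barrier in electronic energy above the separated molecules at ωB97M-V/def2-TZVP//B3LYP-D3(BJ)/def2-SVP in the gas phase was 3.3 kcal/mol too high.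

Now we keep the same saddle point and change the kind of energy. The next entry on the board is a 12.1 kcal/mol barrier in electronic energy with zero-point energy above the separated molecules at ωB97M-V/def2-TZVP//B3LYP-D3(BJ)/def2-SVP in the gas phase. The enthalpy of activation is the heat content of the saddle point minus that of the separated molecules, with zero-point and thermal energy included. For this quantity we write an 11.4 kcal/mol barrier in enthalpy above the separated molecules at ωB97M-V/def2-TZVP//B3LYP-D3(BJ)/def2-SVP in the gas phase. Next comes a 24.4 kcal/mol barrier in free energy (harmonic, 1 atm) above the separated molecules at ωB97M-V/def2-TZVP//B3LYP-D3(BJ)/def2-SVP in the gas phase. Beside it we put a 24.5 kcal/mol barrier in free energy (low modes after Grimme, 1 atm) above the separated molecules at ωB97M-V/def2-TZVP//B3LYP-D3(BJ)/def2-SVP in the gas phase. For the standard state, we find a 22.6 kcal/mol barrier in free energy (harmonic, 1 M) above the separated molecules at ωB97M-V/def2-TZVP//B3LYP-D3(BJ)/def2-SVP in the gas phase, and then a 22.6 kcal/mol barrier in free energy (low modes after Grimme, 1 M) above the separated molecules at ωB97M-V/def2-TZVP//B3LYP-D3(BJ)/def2-SVP in the gas phase.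

Let us now hold the geometries fixed and change the method. The barrier in electronic energy above the separated molecules in the gas phase, always with the saddle point and the minima on both sides as optimised at B3LYP-D3(BJ)/def2-SVP, comes to 6.8 kcal/mol at B3LYP-D3(BJ)/def2-SVP, 9.1 kcal/mol at M06-2X/6-311+G(d,p), 9.9 kcal/mol at ωB97X-D/def2-SVP and 10.7 kcal/mol at ωB97M-V/def2-TZVP. In electronic energy in the gas phase, the change from B3LYP-D3(BJ)/def2-SVP to M06-2X/6-311+G(d,p)//B3LYP-D3(BJ)/def2-SVP raises the barrier, counted from the separated molecules, by 2.3 kcal/mol. In electronic energy in the gas phase, the change from B3LYP-D3(BJ)/def2-SVP to ωB97X-D/def2-SVP//B3LYP-D3(BJ)/def2-SVP raises the barrier, counted from the separated molecules, by 3.1 kcal/mol.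

The continuum models go on the board last. At B3LYP-D3(BJ)/def2-SVP, in electronic energy, a conductor-like polarizable continuum model of toluene in place of the gas phase raises the barrier, counted from the separated molecules, by 1.8 kcal/mol. At B3LYP-D3(BJ)/def2-SVP, in electronic energy, a conductor-like polarizable continuum model of acetonitrile in place of the gas phase raises the barrier, counted from the separated molecules, by 3.2 kcal/mol. At B3LYP-D3(BJ)/def2-SVP, in electronic energy, the SMD (solvation model based on density) continuum model of acetonitrile in place of the gas phase raises the barrier, counted from the separated molecules, by 2.3 kcal/mol.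

Where does the step lead? We note a reaction energy of -56.1 kcal/mol in electronic energy between the minima at the two ends of the path at B3LYP-D3(BJ)/def2-SVP in the gas phase. The path has a reaction energy of -63.7 kcal/mol in electronic energy between the minima at the two ends of the path at ωB97M-V/def2-TZVP//B3LYP-D3(BJ)/def2-SVP in the gas phase. We write down a reaction energy of -67.7 kcal/mol in electronic energy between the separate, relaxed molecules of the two sides at ωB97M-V/def2-TZVP//B3LYP-D3(BJ)/def2-SVP in the gas phase. The blind forecast of -52.0 kcal/mol for the reaction energy in electronic energy between the separate, relaxed molecules of the two sides at ωB97M-V/def2-TZVP//B3LYP-D3(BJ)/def2-SVP in the gas phase was 15.7 kcal/mol too high.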